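What can be trusted before any calculation? Only the drawing, so start there: `c1cc(ccc1NC(Cn1c(c(N(C(c2ccc(cc2)Br)=O)C[CH:5]=[CH2:7])[c:1]c(n1)C)=O)=O)Br>>C1N(C(c2ccc(cc2)Br)=O)c2c(=O)n(CC(Nc3ccc(cc3)Br)=O)nc([c:1]2[C@H:5]1[CH2:7])C`. C1 is a ring carbon with an open valence and carries no hydrogen. Its two neighbours in the six-membered ring are the carbon bearing the methyl group and the carbon bearing the amide nitrogen. That nitrogen carries a bromobenzoyl group and the allyl group, in which C5 is the inner alkene carbon and C7 the terminal one.

What happens here is a closure of a five-membered ring by an aryl radical on an allyl group.

What has to change? One bond forms, C5-C1, and C7-C5 drops to a single bond. The new ring runs through C1, C5, the methylene carbon of the allyl group, the nitrogen and the ring carbon that bears it. C7 lies outside that ring and holds the open valence in the product. The drawing settles this connectivity and says nothing about distances or energy.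

So how close must C5 and C1 come at the saddle point, and how much has the alkene bond given way there? The calculation places the two carbons at a C5-C1 distance of 2.26 Å in the transition structure, against a C5-C1 distance of 1.53 Å at the path's product end. The alkene bond shows C7-C5 at 1.33 Å in the path's first minimum, a C7-C5 distance of 1.35 Å at the saddle and a C7-C5 distance of 1.48 Å at the product end of the path.

Two questions remain: how high is the climb to that geometry, and where does the step finish? For the energies, barriers start from the starting minimum, as gas-phase electronic energy. The neural network potential OrbMol v2 yielded the structures and energies. The climb comes out as a barrier of 1.8 kcal/mol. The balance of the step is a reaction energy of -30.0 kcal/mol from one end of the path to the other. A single initial conformer lies behind the barrier. The potential aims to copy ωB97M-V in def2-TZVPD.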